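The step under discussion is `[CH2:1]=[CH2:4].N#Cc1ccc([C:10](=[O:2])[O:8][OH:9])cc1>>[CH2:1]1[CH2:4][O:9]1.N#Cc1ccc([C:10]([OH:2])=[O:8])cc1`. On one side stand C1 and C4, two methylene ends joined by a double bond and bearing nothing but hydrogen. On the other side, the peroxide chain runs from the carbonyl carbon C10 through O8 to O9, and O9 carries H9. C10 also holds the carbonyl oxygen O2 and a benzene ring with a cyano group in the para position. As drawn, C1-O9 and C4-O9 form, O9-O8 and O9-H9 break, and H9-O2 forms, so O9 passes to the alkene and H9 passes to O2. The product `C1CO1` is a three-membered ring, and `N#Cc1ccc(C(=O)O)cc1` is the carboxylic acid.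

The step drawn here, read from left to right, is an epoxidation of an alkene by a peracid (the Prilezhaev reaction).

The forecaster reasoned that an alkene without alkyl donors would make a poor partner and push the barrier up. It reasoned that the para cyano group would make O9 more electrophilic and offset part of that penalty. The forecaster pictured a tight transition state without charge separation. For the overall energy, the forecaster reasoned that two strong carbon-oxygen bonds would replace a weak oxygen-oxygen bond and a carbon-carbon pi bond. It expected the three-membered ring to eat into that gain, and it thought the new carboxylic acid would add stabilization.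

Unless something else is named, an energy here is an electronic energy at ωB97M-V/def2-TZVP on geometries from B3LYP-D3(BJ)/def2-SVP in the gas phase and a barrier is counted from the separated molecules. For the step as drawn, the calculation finds a barrier that comes to 23.4 kcal/mol above the separated molecules, in electronic energy at ωB97M-V/def2-TZVP//B3LYP-D3(BJ)/def2-SVP in the gas phase. On the height of the saddle point, the blind forecast of 17.0 kcal/mol for the barrier in electronic energy above the separated molecules at ωB97M-V/def2-TZVP//B3LYP-D3(BJ)/def2-SVP in the gas phase turned out 6.4 kcal/mol too low.

The next kind of energy takes in the zero-point term, and the calculation has a barrier that comes to 23.8 kcal/mol above the separated molecules, in electronic energy with zero-point energy at ωB97M-V/def2-TZVP//B3LYP-D3(BJ)/def2-SVP in the gas phase. Enthalpy comes next, with a barrier that comes to 23.4 kcal/mol above the separated molecules, in enthalpy at ωB97M-V/def2-TZVP//B3LYP-D3(BJ)/def2-SVP in the gas phase. The harmonic free energy then gives a barrier that comes to 33.4 kcal/mol above the separated molecules, in free energy (harmonic, 1 atm) at ωB97M-V/def2-TZVP//B3LYP-D3(BJ)/def2-SVP in the gas phase. The treatment of low modes gives a barrier that comes to 34.4 kcal/mol above the separated molecules, in free energy (low modes after Grimme, 1 atm) at ωB97M-V/def2-TZVP//B3LYP-D3(BJ)/def2-SVP in the gas phase.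

The standard state of a free energy for dissolved molecules is the reference concentration at which each species is counted, conventionally a molar concentration in place of a reference gas pressure.

At that standard state, the harmonic treatment gives a barrier that comes to 31.5 kcal/mol above the separated molecules, in free energy (harmonic, 1 M) at ωB97M-V/def2-TZVP//B3LYP-D3(BJ)/def2-SVP in the gas phase. With both choices made, the calculation arrives at a barrier that comes to 32.5 kcal/mol above the separated molecules, in free energy (low modes after Grimme, 1 M) at ωB97M-V/def2-TZVP//B3LYP-D3(BJ)/def2-SVP in the gas phase. The barrier, counted from the separated molecules, rises by 9.1 kcal/mol when free energy (low modes after Grimme, 1 M) takes the place of electronic energy at B3LYP-D3(BJ)/def2-SVP in the gas phase.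

The level of theory is the next thing varied: keeping the structures of the saddle point and of the minima on both sides as B3LYP-D3(BJ)/def2-SVP gave them, the barrier in electronic energy above the separated molecules in the gas phase is 13.6 kcal/mol at B3LYP-D3(BJ)/def2-SVP, 25.1 kcal/mol at M06-2X/6-31G(d), 17.1 kcal/mol at PBE0-D3(BJ)/def2-TZVP, 23.3 kcal/mol at ωB97X-D/def2-TZVP and 23.4 kcal/mol at ωB97M-V/def2-TZVP. Set against the geometry's own level, in electronic energy in the gas phase, the change from B3LYP-D3(BJ)/def2-SVP to M06-2X/6-31G(d)//B3LYP-D3(BJ)/def2-SVP raises the barrier, counted from the separated molecules, by 11.5 kcal/mol. A second comparison is that in electronic energy in the gas phase, the change from B3LYP-D3(BJ)/def2-SVP to PBE0-D3(BJ)/def2-TZVP//B3LYP-D3(BJ)/def2-SVP raises the barrier, counted from the separated molecules, by 3.5 kcal/mol. The third is that in electronic energy in the gas phase, the change from B3LYP-D3(BJ)/def2-SVP to ωB97X-D/def2-TZVP//B3LYP-D3(BJ)/def2-SVP raises the barrier, counted from the separated molecules, by 9.7 kcal/mol.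

The medium is varied last. At B3LYP-D3(BJ)/def2-SVP, in electronic energy, a conductor-like polarizable continuum model of acetonitrile in place of the gas phase lowers the barrier, counted from the separated molecules, by 2.2 kcal/mol. Next, at B3LYP-D3(BJ)/def2-SVP, in electronic energy, the SMD (solvation model based on density) continuum model of acetonitrile in place of the gas phase lowers the barrier, counted from the separated molecules, by 1.9 kcal/mol. Finally, at B3LYP-D3(BJ)/def2-SVP, in electronic energy, a conductor-like polarizable continuum model of toluene in place of the gas phase lowers the barrier, counted from the separated molecules, by 1.1 kcal/mol.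

The step ends in the two products. The path shows a -57.8 kcal/mol reaction energy between the minima at the two ends of the path, in electronic energy at ωB97M-V/def2-TZVP//B3LYP-D3(BJ)/def2-SVP in the gas phase. The geometry's level gives a -59.2 kcal/mol reaction energy between the minima at the two ends of the path, in electronic energy at B3LYP-D3(BJ)/def2-SVP in the gas phase. The molecules show a -49.3 kcal/mol reaction energy between the separate, relaxed molecules of the two sides, in electronic energy at ωB97M-V/def2-TZVP//B3LYP-D3(BJ)/def2-SVP in the gas phase. The blind forecast of -50.0 kcal/mol for the reaction energy in electronic energy between the separate, relaxed molecules of the two sides at ωB97M-V/def2-TZVP//B3LYP-D3(BJ)/def2-SVP in the gas phase turned out 0.7 kcal/mol too low, which counts as a hit.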